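`CC[C:6](C)=[N+:2]=[N-:4].COC(=O)OC[C:7]#[CH:8]`

How high is the barrier when the diazo compound `CCC(C)=[N+]=[N-]` adds to six terminal alkynes, and which other quantity changes from one alkyne to the next?

The one position that varies is the group carried by the methylene on C7 of the alkyne, and six groups are tried there: methoxycarbonyloxy in `C#CCOC(=O)OC`, (methoxycarbonyl)methyl in `C#CCCC(=O)OC`, acetoxymethyl in `C#CCCOC(C)=O`, 1,3-dioxolan-2-yl in `C#CCC1OCCO1`, 2-pyridyl in `C#CCc1ccccn1` and 3-pyridyl in `C#CCc1cccnc1`. The diazo partner stays the same throughout. With the methoxycarbonyloxy group the reaction is drawn as `CC[C:6](C)=[N+:2]=[N-:4].COC(=O)OC[C:7]#[CH:8]>>CC[C@@:6]1(C)[N:2]=[N:4][CH:8]=[C:7]1COC(=O)OC`.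

All six members share this change. Two bonds form, C6-C7 and N4-C8, and the reacting atoms C6, N2, N4, C8 and C7 make up a ring of five atoms at the transition state. C6-N2 drops to a single bond, and C7-C8 goes from a triple to a double bond. C6 carries its methyl and ethyl groups into the new ring, C8 keeps its hydrogen, and C7 keeps the methylene with the varied group.

What differs lies outside the five reacting atoms, always one methylene away from C7. As drawn, the groups fall into three kinds: three hold a carbonyl, one is a ring with two oxygens, and two are pyridine rings. Among the carbonyl groups, methoxycarbonyloxy puts an oxygen directly on the methylene, and that oxygen leads to a carbonyl carbon bearing a methoxy group. In (methoxycarbonyl)methyl and acetoxymethyl a second methylene stands between the first one and the functional group: the former continues to the carbonyl carbon, the latter to an oxygen and then an acetyl group. The 1,3-dioxolan-2-yl group joins the methylene to a ring carbon bonded to both ring oxygens. The 2-pyridyl and 3-pyridyl groups join it to a carbon of a six-membered ring with one nitrogen, which is next to the attachment carbon in the 2-pyridyl group and separated from it by one carbon in the 3-pyridyl group.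

How high is the barrier in each case? Unless the sentence names something else, read every energy as electronic energy at ωB97M-V/def2-TZVP on geometries from B3LYP-D3(BJ)/def2-SVP in the gas phase and every barrier as measured from the separated molecules. The lowest barrier in electronic energy above the separated molecules at ωB97M-V/def2-TZVP//B3LYP-D3(BJ)/def2-SVP in the gas phase in the series is 9.3 kcal/mol, for the methoxycarbonyloxy member. Among the groups with a second methylene, the barrier in electronic energy above the separated molecules at ωB97M-V/def2-TZVP//B3LYP-D3(BJ)/def2-SVP in the gas phase for the (methoxycarbonyl)methyl member, 11.7 kcal/mol, and that for the acetoxymethyl member, 11.3 kcal/mol, are about the same. Turning to two of the ring groups, the barrier in electronic energy above the separated molecules at ωB97M-V/def2-TZVP//B3LYP-D3(BJ)/def2-SVP in the gas phase for the 1,3-dioxolan-2-yl member, 11.9 kcal/mol, and that for the 2-pyridyl member, 11.9 kcal/mol, are about the same. The 3-pyridyl group comes with a barrier for the 3-pyridyl member of 12.6 kcal/mol in electronic energy above the separated molecules at ωB97M-V/def2-TZVP//B3LYP-D3(BJ)/def2-SVP in the gas phase. Over all six alkynes the calculation spans a range of 3.3 kcal/mol between the lowest and the highest value of the barrier in electronic energy above the separated molecules at ωB97M-V/def2-TZVP//B3LYP-D3(BJ)/def2-SVP in the gas phase in the series.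

Which other quantity changes from member to member along with the barrier? Take the reaction energy of the ring closure. In rising order of the reaction energy in electronic energy between the separate, relaxed molecules of the two sides at ωB97M-V/def2-TZVP//B3LYP-D3(BJ)/def2-SVP in the gas phase: the methoxycarbonyloxy member, -63.5 kcal/mol; the (methoxycarbonyl)methyl member, -61.8 kcal/mol, and the 3-pyridyl member, -61.5 kcal/mol, and the 1,3-dioxolan-2-yl member, -61.4 kcal/mol, and the 2-pyridyl member, -61.2 kcal/mol, and the acetoxymethyl member, -61.1 kcal/mol, about the same.

Next comes the transition state: how far have C6-C7 and N4-C8 come? The charges are IAO charges and the bond orders are of Wiberg's kind, in the IAO basis, at B3LYP-D3(BJ)/def2-SVP. The transition state is early in all six members. The methoxycarbonyloxy member has C6-C7 at 2.33 Å and N4-C8 at 2.28 Å at the transition state of the methoxycarbonyloxy member, and C6-C7 and N4-C8 are about equally far along at the transition state of the methoxycarbonyloxy member. The optimised structures of three further members have C6-C7 at 2.30 Å and N4-C8 at 2.30 Å at the transition state of the (methoxycarbonyl)methyl member, C6-C7 at 2.31 Å and N4-C8 at 2.29 Å at the transition state of the acetoxymethyl member and C6-C7 at 2.31 Å and N4-C8 at 2.29 Å at the transition state of the 1,3-dioxolan-2-yl member. For the two pyridyl groups the distances are C6-C7 at 2.33 Å and N4-C8 at 2.26 Å at the transition state of the 2-pyridyl member and C6-C7 at 2.32 Å and N4-C8 at 2.27 Å at the transition state of the 3-pyridyl member.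

One charge remains to compare, that of the alkyne carbon bearing hydrogen. On C8 the calculation places -0.23 e on C8 at the transition state of the methoxycarbonyloxy member, -0.26 e on C8 at the transition state of the (methoxycarbonyl)methyl member and -0.25 e on C8 at the transition state of the acetoxymethyl member. The same atom carries -0.25 e on C8 at the transition state of the 1,3-dioxolan-2-yl member, -0.25 e on C8 at the transition state of the 2-pyridyl member and -0.25 e on C8 at the transition state of the 3-pyridyl member.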